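`CC(C)(C)/[CH:8]=[CH:2]/[CH2:4][SiH:6](C)C>>CC(C)(C)[C@H:8]([SiH:6](C)C)[CH:2]=[CH2:4]`

`C[SiH:6](C)[CH2:4]/[CH:2]=[CH:8]/c1cccc([N+](=O)[O-])c1>>C[SiH:6](C)[C@H:8](c1cccc([N+](=O)[O-])c1)[CH:2]=[CH2:4]`

Read from left to right, both reactions drawn here are of one class: each is a 1,3-silyl shift of an allylsilane.

The single change between the two structures is the group on C8: a tert-butyl group in the tert-butyl member, a 3-nitrophenyl group in the 3-nitrophenyl member. The rest of the two reactants is identical. In each, a dimethylsilyl group, in which Si6 carries two methyl groups and one hydrogen, is bonded to the methylene carbon C4. C4 is bonded to C2, and C2 is joined to C8 by a carbon-carbon double bond. In both reactions the Si6-C8 bond forms and the Si6-C4 bond breaks. The C4-C2 bond rises to a double bond, and the C2-C8 bond drops to a single bond. The varied group is bonded directly to C8, the atom that receives Si6, and so it stands on a reacting atom. In the 3-nitrophenyl member, the nitro group lies further off, at the meta position of the ring. Each product has a terminal vinyl group, made up of C2 and C4. C8 bears this vinyl group, the dimethylsilyl group, the varied group and one hydrogen, which makes it a stereocentre in both products.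

A barrier means, for both members, the height above the reactant at its lowest located minimum; one set of geometries, from B3LYP-D3(BJ)/def2-SVP, serves both levels; two barriers that lie 1.0 kcal/mol or less apart count as too close to call; every barrier below is an electronic energy in the gas phase.

At B3LYP-D3(BJ)/def2-SVP, the tert-butyl member has a barrier of 52.1 kcal/mol and the 3-nitrophenyl member one of 46.9 kcal/mol; the gap is 5.2 kcal/mol, and the lower barrier is the 3-nitrophenyl member's.

At B3LYP-D3(BJ)/def2-TZVP the barrier is 50.9 kcal/mol for the tert-butyl member and 45.9 kcal/mol for the 3-nitrophenyl member; the gap is 5.0 kcal/mol, and the lower barrier is the 3-nitrophenyl member's.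

With the change of level the tert-butyl member's barrier moves by -1.2 kcal/mol and the 3-nitrophenyl member's by -1.0 kcal/mol; taken as the 3-nitrophenyl member's barrier less the tert-butyl member's, the gap is -5.2 kcal/mol at B3LYP-D3(BJ)/def2-SVP and -5.0 kcal/mol at B3LYP-D3(BJ)/def2-TZVP, a move of 0.2 kcal/mol.

Among 245 counted pairs that 186 reactions of the class form, a single barrier moves by a median of 1.3 kcal/mol, the gap of a pair by a median of 0.1 kcal/mol, signs left aside; eight of ten gaps stay within 0.4 kcal/mol; of the 158 pairs whose gap is called at B3LYP-D3(BJ)/def2-SVP, the order at B3LYP-D3(BJ)/def2-TZVP is the same in 149, the reverse in none and too close to call in 9; this pair is one of those counted.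

As for a further pair of this class, the gap at B3LYP-D3(BJ)/def2-SVP carries over to B3LYP-D3(BJ)/def2-TZVP as it is, within 0.4 kcal/mol in eight cases of ten; against a gap's 0.1 kcal/mol, a barrier's own median move is 1.3 kcal/mol: twice as much or more; these numbers are on the change of level alone, not on how true either level is.

For this pair the gap's move is 0.2 kcal/mol: within the 0.4 kcal/mol that covers eight cases of ten; the order of the two holds, with the 3-nitrophenyl member the lower at B3LYP-D3(BJ)/def2-SVP as at B3LYP-D3(BJ)/def2-TZVP.

How often such an estimate holds was counted on some computed cases of the class; for further cases it may hold less often.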